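We put the whole step on the board, `O=c1o[cH:7][cH:6][cH:1][c:3]1C(F)(F)F.C1CC1[C:2]#[CH:8]>>O=C1O[C@@H:7]2[CH:6]=[CH:1][C@@:3]1(C(F)(F)F)[C:2](C1CC1)=[CH:8]2`, and start with what sits on the reacting atoms. C3 carries the trifluoromethyl group and stands next to the ring carbonyl carbon. C7 carries a hydrogen and is bonded to the ring oxygen. On the alkyne, C2 bears the cyclopropyl group, and C8 is the terminal carbon with its hydrogen. So we draw two new bonds, C3-C2 and C7-C8. Around the ring, C3-C1 and C6-C7 drop to single bonds and C1-C6 rises to a double bond, while C2-C8 is drawn double in the product.

As drawn, from left to right, this step is a Diels-Alder reaction of a 2-pyrone with an alkyne.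

What should this step cost us? The forecaster reasoned that the alkyne should be a poorer partner than a corresponding alkene. It reasoned that the ring would have to surrender its partial aromatic stabilisation, and it concluded that the barrier should stand above those of simple dienes with activated alkenes. The forecaster reasoned that two new carbon-carbon sigma bonds in place of two pi bonds should pay well, and it expected the lost ring stabilisation and the bridged lactone to take back part of that gain.

Now we want numbers on the board. For everything that comes next, barriers are counted from the separated molecules; unless something else is named they are given in electronic energy, in the gas phase, at ωB97M-V/def2-TZVP//B3LYP-D3(BJ)/def2-SVP. The calculation gives a 22.7 kcal/mol barrier in electronic energy above the separated molecules at ωB97M-V/def2-TZVP//B3LYP-D3(BJ)/def2-SVP in the gas phase. The blind forecast of 28.0 kcal/mol for the barrier in electronic energy above the separated molecules at ωB97M-V/def2-TZVP//B3LYP-D3(BJ)/def2-SVP in the gas phase lies 5.3 kcal/mol over the calculated value.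

Let us keep the structures fixed and change the method. Here on the geometries optimised at B3LYP-D3(BJ)/def2-SVP, the saddle point's and those of the minima on both sides, the barrier in electronic energy above the separated molecules in the gas phase comes to 15.4 kcal/mol at B3LYP-D3(BJ)/def2-SVP, 22.5 kcal/mol at M06-2X/def2-TZVP, 13.3 kcal/mol at PBE0-D3(BJ)/def2-SVP, 23.5 kcal/mol at ωB97X-D/def2-TZVP and 22.7 kcal/mol at ωB97M-V/def2-TZVP. We write the shifts beside these entries. Set against B3LYP-D3(BJ)/def2-SVP, M06-2X/def2-TZVP//B3LYP-D3(BJ)/def2-SVP raises the barrier, counted from the separated molecules, by 7.1 kcal/mol, both in electronic energy in the gas phase. The next entry on the board is this: set against B3LYP-D3(BJ)/def2-SVP, ωB97X-D/def2-TZVP//B3LYP-D3(BJ)/def2-SVP raises the barrier, counted from the separated molecules, by 8.1 kcal/mol, both in electronic energy in the gas phase. For the remaining entry, set against B3LYP-D3(BJ)/def2-SVP, PBE0-D3(BJ)/def2-SVP//B3LYP-D3(BJ)/def2-SVP lowers the barrier, counted from the separated molecules, by 2.1 kcal/mol, both in electronic energy in the gas phase.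

That leaves the far end of the path, the bridged lactone. The step comes with a -33.0 kcal/mol reaction energy in electronic energy between the minima at the two ends of the path at ωB97M-V/def2-TZVP//B3LYP-D3(BJ)/def2-SVP in the gas phase. We also note a -29.1 kcal/mol reaction energy in electronic energy between the minima at the two ends of the path at B3LYP-D3(BJ)/def2-SVP in the gas phase. The two sides show a -39.4 kcal/mol reaction energy in electronic energy between the separate, relaxed molecules of the two sides at ωB97M-V/def2-TZVP//B3LYP-D3(BJ)/def2-SVP in the gas phase. The blind forecast of -22.0 kcal/mol for the reaction energy in electronic energy between the separate, relaxed molecules of the two sides at ωB97M-V/def2-TZVP//B3LYP-D3(BJ)/def2-SVP in the gas phase lies 17.4 kcal/mol over the calculated value.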